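The structures of `C[C:5](=[CH2:7])[C:9](F)=[CH2:1].CCC/[CH:3]=[N:4]/C>>CCC[C@H:3]1[CH2:7][C:5](C)=[C:9](F)[CH2:1][N:4]1C` place a methyl group on C5 and a fluorine on C9, the two inner carbons of the diene, while C7 and C1 are bare methylene ends. On the other partner, C3 carries a propyl group and one hydrogen, and N4 carries a methyl group. The step drawn here, read from left to right, is a hetero-Diels-Alder reaction of a diene with a heterodienophile. Reading the two sides against each other, C7-C3 forms, C1-N4 forms, C5-C9 rises to a double bond, C7-C5 drops to a single bond, C9-C1 drops to a single bond and C3-N4 drops to a single bond. The transition state treated here is the exo one, with propyl as the reference group.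

The forecaster reasoned that an unactivated imine would be a poor dienophile. It reasoned that the nitrogen lone pair and the alkyl groups would raise the lowest empty orbital of the imine, but it was mistaken about the lone pair, which is orthogonal to that orbital and cannot donate into it. The forecaster thought the diene only modestly nucleophilic, and it expected a wide frontier-orbital gap. The diene would also have to pay for reaching its s-cis conformation. The forecaster reasoned that trading two pi bonds for two sigma bonds would be favorable. It expected a weaker drive than in an all-carbon case, since a carbon-nitrogen sigma bond should be weaker than a carbon-carbon one. A tetrasubstituted product alkene should recover some energy. The forecaster concluded that the step should run clearly downhill.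

What follows is electronic energy at ωB97M-V/def2-TZVP on geometries from B3LYP-D3(BJ)/def2-SVP in the gas phase, with each barrier counted from the separated molecules, wherever nothing else is named. The calculation arrives at a barrier that comes to 26.5 kcal/mol in electronic energy above the separated molecules at ωB97M-V/def2-TZVP//B3LYP-D3(BJ)/def2-SVP in the gas phase. The blind forecast of 30.0 kcal/mol for the barrier in electronic energy above the separated molecules at ωB97M-V/def2-TZVP//B3LYP-D3(BJ)/def2-SVP in the gas phase came out 3.5 kcal/mol too high.

That figure is one of several for the same saddle point. Zero-point motion leads to a barrier that comes to 28.0 kcal/mol in electronic energy with zero-point energy above the separated molecules at ωB97M-V/def2-TZVP//B3LYP-D3(BJ)/def2-SVP in the gas phase. The enthalpy counterpart is a barrier that comes to 27.4 kcal/mol in enthalpy above the separated molecules at ωB97M-V/def2-TZVP//B3LYP-D3(BJ)/def2-SVP in the gas phase. The free energy of activation is the free-energy difference between the saddle point and the chosen starting state, the quantity that governs the rate of a step. The first free-energy figure is a barrier that comes to 40.9 kcal/mol in free energy (harmonic, 1 atm) above the separated molecules at ωB97M-V/def2-TZVP//B3LYP-D3(BJ)/def2-SVP in the gas phase. A different treatment of the low modes brings a barrier that comes to 41.5 kcal/mol in free energy (low modes after Grimme, 1 atm) above the separated molecules at ωB97M-V/def2-TZVP//B3LYP-D3(BJ)/def2-SVP in the gas phase. A change of standard state leads to a barrier that comes to 39.1 kcal/mol in free energy (harmonic, 1 M) above the separated molecules at ωB97M-V/def2-TZVP//B3LYP-D3(BJ)/def2-SVP in the gas phase. With both changes in place, the step has a barrier that comes to 39.7 kcal/mol in free energy (low modes after Grimme, 1 M) above the separated molecules at ωB97M-V/def2-TZVP//B3LYP-D3(BJ)/def2-SVP in the gas phase.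

The two partners can also be taken as already assembled, which moves the start of the count. The calculation then has a barrier that comes to 26.8 kcal/mol in electronic energy above the complex of the two partners at ωB97M-V/def2-TZVP//B3LYP-D3(BJ)/def2-SVP in the gas phase. From that same start the free-energy count yields a barrier that comes to 32.2 kcal/mol in free energy (harmonic, 1 M) above the complex of the two partners at ωB97M-V/def2-TZVP//B3LYP-D3(BJ)/def2-SVP in the gas phase.

The path ends with a reaction energy of -27.1 kcal/mol in electronic energy between the minima at the two ends of the path at ωB97M-V/def2-TZVP//B3LYP-D3(BJ)/def2-SVP in the gas phase. The geometry method gives a reaction energy of -26.2 kcal/mol in electronic energy between the minima at the two ends of the path at B3LYP-D3(BJ)/def2-SVP in the gas phase. The calculation also has a reaction energy of -32.7 kcal/mol in electronic energy between the separate, relaxed molecules of the two sides at ωB97M-V/def2-TZVP//B3LYP-D3(BJ)/def2-SVP in the gas phase. The blind forecast of -30.0 kcal/mol for the reaction energy in electronic energy between the separate, relaxed molecules of the two sides at ωB97M-V/def2-TZVP//B3LYP-D3(BJ)/def2-SVP in the gas phase came out 2.7 kcal/mol too high.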